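Stand with me at the reactant end of the path, where every bond is as you see it drawn. The reaction is `O=C1CC[N+:1](=[CH2:2])[N-:5]1.CC(=O)N[CH:7]=[CH2:3]>>CC(=O)N[C@@H:7]1[CH2:2][N:1]2CCC(=O)[N:5]2[CH2:3]1`. As drawn, from left to right, this step is a 1,3-dipolar cycloaddition of an azomethine imine to an alkene.

Take the two structures in turn. The first is `[CH2:2]=[N+:1]1CCC(=O)[N-:5]1`, a five-membered ring with a carbonyl group, two methylene groups and two nitrogen atoms. Now put the labels on. N1 carries the formal positive charge and a double bond to the methylene carbon C2, which stands outside the ring. N5 is the ring neighbour of N1, carries the formal negative charge and is bonded to the carbonyl carbon. You have a chain of three atoms to keep in mind: C2, N1, N5. The second structure is `[CH2:3]=[CH:7]NC(C)=O`. Here C7 bears the acetamido group, and a double bond joins C7 to the methylene carbon C3.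

Now read off what has to change. Two bonds form, C2-C7 and N5-C3. C2-N1 drops to a single bond, and C7-C3 drops to a single bond. Count the atoms in the drawn product and you find two five-membered rings that share one nitrogen-nitrogen bond, with the acetamido group still in place.

The drawings tell you all of that. They leave open where the transition state lies and how high the barrier stands, and for those you need the calculation. For the rest of the way, unless the sentence names something else, read every energy as electronic energy at B3LYP-D3(BJ)/def2-SVP in the gas phase and every barrier as measured from the complex of the two partners. In the same way, by bond order is meant the Wiberg bond order in the IAO basis.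

Where does the transition state lie? The transition state lies at 50% of the stretch of the path in which the bonds change. In the calculation, judged by how far the bond changes have come, the transition state is early. Keep your eye on the whole stretch: along the path the bonds change in one stage. The transition state here has the endo shape.

What do the two new bonds, C2-C7 and N5-C3, look like at that point? Once 50% of the stretch of the path in which the bonds change lies behind, the electronic energy at B3LYP-D3(BJ)/def2-SVP in the gas phase has come to 18.8 kcal/mol above the complex of the two partners; C2-C7 measures 2.12 Å (bond order 0.42), N5-C3 measures 2.17 Å (0.35).

How high is the barrier, then? The calculation finds a barrier of 18.8 kcal/mol at B3LYP-D3(BJ)/def2-SVP in the gas phase, in electronic energy, above the complex of the two partners. Right beside it stands a barrier of 20.4 kcal/mol at ωB97M-V/def2-TZVP//B3LYP-D3(BJ)/def2-SVP in the gas phase, in electronic energy, above the complex of the two partners.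

Now go on along the path. What do C2-C7 and N5-C3 look like further down? Once 98% of the stretch of the path in which the bonds change lies behind, the electronic energy at B3LYP-D3(BJ)/def2-SVP in the gas phase has come to 13.9 kcal/mol below the complex of the two partners; C2-C7 measures 1.58 Å (bond order 0.94), N5-C3 measures 1.60 Å (0.90). The point at 98% of that stretch is not the path's end: its energy stands 13.7 kcal/mol above the minimum at the product end of the path. The calculation gives a reaction energy of -27.6 kcal/mol at B3LYP-D3(BJ)/def2-SVP in the gas phase, in electronic energy, between the minima at the two ends of the path.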